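Which bonds have to be made and broken in `C[S@@:4]([CH2:5][C:7](c1c(F)c(F)c(F)c(F)c1F)=[CH2:9])=[O:8]>>C[S:4][O:8][CH2:9][C:7](c1c(F)c(F)c(F)c(F)c1F)=[CH2:5]`? The step drawn here, read from left to right, is a [2,3]-sigmatropic rearrangement of an allylic sulfoxide or selenoxide (the Mislow-Evans type). You make one new bond, C9-O8, and you break one, C5-S4.

What is the molecule on the left? It is a sulfoxide. S4 carries a methyl group, the oxygen O8 on a drawn double bond, and the methylene carbon C5, and the drawing marks S4 as a stereocentre. C5 is joined to C7. C7 carries a pentafluorophenyl group, in which each of the five free ring positions bears a fluorine atom, and a double bond to the terminal methylene carbon C9.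

What do you find on the right? A sulfenate ester, in which S4 holds only the methyl group and O8 and carries no stereo mark. O8 bridges S4 and C9.

Now look along the carbon chain. C7-C5 rises to a double bond, which makes C5 the terminal methylene carbon, and C9-C7 drops to a single bond. S4-O8 also drops to a single bond.

How many atoms make up the ring at the saddle point? The reacting atoms form a ring of five atoms there: S4, C5, C7, C9 and O8.

Every barrier here is an electronic energy at B3LYP-D3(BJ)/def2-SVP; the geometries are those optimised in the gas phase, and a solvent model enters by single-point energies on them; each barrier stands above the reactant at its lowest located minimum. This step has a barrier of 16.1 kcal/mol in the gas phase and one of 17.0 kcal/mol in a conductor-like polarizable continuum model of toluene: the change of medium shifts the barrier by +0.9 kcal/mol. With 157 steps of this class counted, the median shift of the barrier is +1.5 kcal/mol; eight of ten lie between +1.0 kcal/mol and +1.8 kcal/mol; this step is one of the counted; it lies below that span. With a further step of the class in view, the estimate of the barrier in the conductor-like model of toluene is the value in the gas phase plus 1.5 kcal/mol, in most cases within 0.5 kcal/mol (so far does the span reach from its median); the margin is on the shift alone, not on how true the continuum model is. This step's barrier by the rule is 16.1 kcal/mol plus 1.5 kcal/mol, which is 17.6 kcal/mol; computed in the conductor-like model of toluene, the barrier is 17.0 kcal/mol, so that 0.6 kcal/mol lies between the two, outside the margin; without the 1.5 kcal/mol of the rule the gap is 0.9 kcal/mol.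

How often such an estimate holds was counted on some computed cases of the class; for further cases it may hold less often.

This step's gas-phase barrier is better taken from ωB97M-V/def2-TZVP, which on the same geometries gives 27.0 kcal/mol.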